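Every bond stays in place on both sides of this step, and one drawing serves for start and end: `[NH:5](C1CCCC1)C(=O)[CH2:7][N:6]([c:4]1cc(cc[cH:2]1)SC)[C:3](=[O:8])[c:1]1n(c2cc(ccc2c1)C(F)(F)F)C`. What happens here is a turn around the carbon-nitrogen bond in an N-aryl amide. The axis is C3-N6, and it helps to list what sits on each end of it. On the carbon end, C3 holds the carbonyl oxygen O8 and also C1, a ring carbon of an indole next to the indole nitrogen. That nitrogen carries a methyl group, and the benzene half of the indole carries a trifluoromethyl group. On the nitrogen end, N6 holds C4, a carbon of a benzene ring with a methylthio group meta to it; C2 is the ring carbon beside C4. N6 also holds C7, a methylene that leads to a secondary amide, whose nitrogen bears H5 and a cyclopentyl ring. Both geometries and energies were taken from OrbMol v2, a neural network potential.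

The drawing leaves plenty open. Which group lies beside O8 at each end of the step? Does C3-N6 stretch at the top of the climb? Does N6 stay in one plane with its neighbours? Do the aryl ring and the indole hold still while the axis turns? Can H5, out on the far amide, reach over to O8? What does the whole motion cost, and where does it finish?

Start with the axis itself. C7 and C4 trade places: C7 is on the side of O8 before the turn, C4 after the turn. The torsion angle O8-C3-N6-C7 is about 10° before the turn, 79° in the transition structure and about 145° after the turn. At the transition state the torsion O8-C3-N6-C4 comes to -73°; it is about -165° before the turn and about -15° after the turn. At the transition state C7 and C4 straddle the carbonyl plane and lean toward O8. At the saddle point C3-N6 comes to 1.43 Å; it is 1.38 Å before the turn and 1.39 Å after the turn. C3-O8 passes from 1.22 Å through 1.21 Å at the transition state to 1.22 Å. The angle sum at N6 moves from 360° through about 355° at the saddle point to 356°.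

Now look outward, to the rings on either end. C4-N6 turns as well on the way. The tilt about C4-N6, counted from flat, reads about 20° at the saddle, against about 45° before the turn and about 15° after the turn. The group joined through C3-C1 turns as well. C3-C1 moves from 1.49 Å through 1.46 Å at the saddle to 1.48 Å.

Then follow the arm that runs out from C7. The distance H5···O8 stands at 2.1 Å in the transition structure, against 3.3 Å before the turn and 2.6 Å after the turn. OrbMol v2 stands in for ωB97M-V in def2-TZVPD.

That leaves the last question, the cost. Energies are gas-phase electronic energy, measured from the first minimum. The turn climbs over a barrier of 9.5 kcal/mol. A single initial conformer lies behind the barrier. The step ends 4.1 kcal/mol above its start, leaving 5.4 kcal/mol for the reverse step. Only one of the two paths over the top was followed.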